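`C/[CH:8]=[N+:5](/C)[O-:4].COC(=O)OC[C:7]#[CH:6]>>COC(=O)OC[C:7]1=[CH:6][C@H:8](C)[N:5](C)[O:4]1`

`C/[CH:8]=[N+:5](/C)[O-:4].c1cc(C[C:7]#[CH:6])co1>>C[C@H:8]1[N:5](C)[O:4][C:7](Cc2ccoc2)=[CH:6]1`

As drawn, from left to right, either reaction is a 1,3-dipolar cycloaddition of a nitrone to an alkyne.

Between the two structures one thing changes: the group on the methylene carbon of the alkyne, methoxycarbonyloxy in the methoxycarbonyloxy member and 3-furyl in the 3-furyl member. The nitrone is the same molecule in both members: C8 carries a hydrogen and a methyl group, N5 carries a methyl group and the positive formal charge, and O4 carries the negative formal charge. The alkyne is terminal: C6 bears a hydrogen, and C7 bears the methylene carbon. In the methoxycarbonyloxy member, an oxygen joins that methylene carbon to a carbonyl carbon that also bears a methoxy group. In the 3-furyl member, the methylene carbon is bonded to a five-membered ring of four carbons and one oxygen, through a ring carbon that is not adjacent to the oxygen. The changed group stands on neither C6 nor C7; the methylene carbon lies between it and C7. In both members two bonds form, C8-C6 and O4-C7. No bond is drawn as breaking outright: C8-N5 drops to a single bond, and the C6-C7 triple bond is drawn as a double bond in the product. Each product is a five-membered ring of O4, N5, C8, C6 and C7, with methyl groups on N5 and C8, and with the methylene carbon and its group on C7.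

Two barriers that lie 1.0 kcal/mol or less apart count as too close to call; both members' barriers are counted from the separated molecules; each structure is optimised at B3LYP-D3(BJ)/def2-SVP, and the harmonic frequencies are computed on it at the same level; the level and the medium stay the same throughout: B3LYP-D3(BJ)/def2-SVP, in the gas phase; for the free energies every molecule counts as an ideal gas at 1 atm and 298.15 K; the free energy, unlike the electronic energy, counts that two separate molecules give up free motion to reach one saddle point.

The barriers in electronic energy are 5.7 kcal/mol for the methoxycarbonyloxy member and 7.5 kcal/mol for the 3-furyl member: the two lie 1.8 kcal/mol apart, and the methoxycarbonyloxy member has the lower barrier.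

The methoxycarbonyloxy member's barrier stands at 19.6 kcal/mol and the 3-furyl member's at 22.3 kcal/mol in free energy, a gap of 2.7 kcal/mol with the methoxycarbonyloxy member as the lower.

The methoxycarbonyloxy member's barrier moves by +13.9 kcal/mol from electronic energy to free energy, the 3-furyl member's by +14.8 kcal/mol; the gap between the two, counted as the 3-furyl member's barrier less the methoxycarbonyloxy member's, changes from +1.8 kcal/mol to +2.7 kcal/mol, by 0.9 kcal/mol.

Among 264 counted pairs that 272 reactions of the class form, the sizes of the moves have these medians: 13.4 kcal/mol for a barrier, 0.5 kcal/mol for a gap; for eight of ten gaps the move is 0.9 kcal/mol or less; 181 of the pairs have a gap that is called in electronic energy: in free energy the order is kept in 162 of these, turned round in none and too close to call in 19; this pair is among those counted.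

Where a further pair of the class comes in, take the gap in electronic energy as the estimate of the gap in free energy, usually to within 0.9 kcal/mol; against a gap's 0.5 kcal/mol, a barrier's own median move is 13.4 kcal/mol: twice as much or more; these numbers leave aside how near the harmonic treatment comes to the truth.

Here the gap moves by 0.9 kcal/mol and so lies within the 0.9 kcal/mol that eight of ten keep; the pair's order holds: the methoxycarbonyloxy member has the lower barrier in electronic energy and in free energy.

How often such an estimate holds was counted on some computed cases of the class; for further cases it may hold less often.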